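The bonds to be made and broken, named by their atom labels, can be read from the reaction as drawn: `C[CH:7]1C[C:6]1(C)[NH2:9].[O:5]=[CH2:4]>>[H]/[N:9]=[C:6](/C)C[CH:7](C)[CH2:4][OH:5]`. In this step a carbon-carbon bond forms, a hydrogen-oxygen bond forms, a carbon-carbon bond breaks, a hydrogen-nitrogen bond breaks, a carbon-nitrogen single bond becomes a double bond and a carbon-oxygen double bond becomes a single bond; the steps of its class, steps that start from two molecules, taken from a public data set and computed anew, all share this pattern of bonds between the same elements. In the steps of one class the same bonds change and the same ones share an atom; the members have at most 10 non-hydrogen atoms.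

By label, C7-C4 and O5-H9 are the new bonds, and C7-C6 and N9-H9 are the ones lost. The amine is a cyclopropane: its three-membered carbon ring is made up of C6, C7 and one unlabelled methylene carbon. C6 bears a methyl group and the amino nitrogen N9, and H9 is one of the two hydrogens on N9. C7 bears a methyl group and one hydrogen. The other molecule is formaldehyde, with C4 doubly bonded to O5 and two hydrogens on C4. Breaking C7-C6 opens the three-membered ring. H9 passes from N9 to O5. C6-N9 rises to a double bond, and C4-O5 drops to a single bond. At the saddle point the reacting atoms form a ring of six atoms: C6, C7, C4, O5, H9 and N9. The product is an open chain: N9 is now an imine nitrogen with one hydrogen, O5 is a hydroxyl oxygen bearing the former H9, and C7 now bears C4.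

Barriers from the separated molecules, in electronic energy, in the gas phase, on geometries optimised at B3LYP-D3(BJ)/def2-SVP. The barrier of this step: 19.9 kcal/mol at B3LYP-D3(BJ)/def2-SVP; 28.2 kcal/mol at ωB97M-V/def2-TZVP; the move, +8.3 kcal/mol. That move has a median of +10.1 kcal/mol in its class (98 steps computed alike) and runs from +8.2 kcal/mol to +12.1 kcal/mol in eight of ten: this step lies inside that span. The barrier at ωB97M-V/def2-TZVP of a next step computed alike is estimated by its barrier at B3LYP-D3(BJ)/def2-SVP with the class's median added, give or take 2.0 kcal/mol: the sum lay that near in eight of ten or more of the steps counted. If nothing is added, this step's barrier at B3LYP-D3(BJ)/def2-SVP is 8.3 kcal/mol off the one at ωB97M-V/def2-TZVP; with the median added the sum reads 30.0 kcal/mol and misses by 1.8 kcal/mol: within the allowance. The 98 steps counted include this step.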